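I begin with the drawing: `C1CCC[C:3]([CH3:9])([N+:8](=[O:2])[O-:6])CC1>>C1CCC[C:3](=[CH2:9])CC1.[N:8](=[O:2])[OH:6]`. H9-O6 has to form. H9-C9 has to break. C3-N8 has to break. C9-C3 rises to a double bond. The step drawn here, read from left to right, is a five-centre loss of nitrous acid from a nitroalkane.

The reactant is a seven-membered ring. One ring carbon, C3, carries a methyl group and the nitro group. The methyl carbon is C9. The nitrogen of the nitro group is N8, and it is bonded to O2 and O6. H9 starts on C9 and ends on O6. The products are the ring with a methylene end, and nitrous acid.

Now my questions. How high is the saddle point of this step? How many numbers can I honestly call its barrier? Where does the path end?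

I fix the convention now: unless something else is named, barriers are counted from the reactant at its lowest located minimum and given in electronic energy, in the gas phase, at ωB97M-V/def2-TZVP//B3LYP-D3(BJ)/def2-SVP. My starting point is bare electronic energy, and the saddle point stands at a 44.0 kcal/mol barrier at ωB97M-V/def2-TZVP//B3LYP-D3(BJ)/def2-SVP in the gas phase, in electronic energy, above the reactant at its lowest located minimum.

Next comes zero-point energy. With it I have a 38.9 kcal/mol barrier at ωB97M-V/def2-TZVP//B3LYP-D3(BJ)/def2-SVP in the gas phase, in electronic energy with zero-point energy, above the reactant at its lowest located minimum. For the shift itself, at B3LYP-D3(BJ)/def2-SVP in the gas phase, electronic energy with zero-point energy in place of electronic energy lowers the barrier, counted from the reactant at its lowest located minimum, by 5.1 kcal/mol.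

Enthalpy is my next stop. The enthalpy of activation is the difference in enthalpy between the saddle point and the reactant, the heat taken up at constant pressure on going from one to the other. I place it at a 39.2 kcal/mol barrier at ωB97M-V/def2-TZVP//B3LYP-D3(BJ)/def2-SVP in the gas phase, in enthalpy, above the reactant at its lowest located minimum. For its shift, at B3LYP-D3(BJ)/def2-SVP in the gas phase, enthalpy in place of electronic energy lowers the barrier, counted from the reactant at its lowest located minimum, by 4.8 kcal/mol.

Free energy comes next, with every mode treated harmonically. I get a 38.5 kcal/mol barrier at ωB97M-V/def2-TZVP//B3LYP-D3(BJ)/def2-SVP in the gas phase, in free energy (harmonic, 1 atm), above the reactant at its lowest located minimum. As a shift, at B3LYP-D3(BJ)/def2-SVP in the gas phase, free energy (harmonic, 1 atm) in place of electronic energy lowers the barrier, counted from the reactant at its lowest located minimum, by 5.5 kcal/mol.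

Now I swap the treatment of the low modes. I write down a 38.5 kcal/mol barrier at ωB97M-V/def2-TZVP//B3LYP-D3(BJ)/def2-SVP in the gas phase, in free energy (low modes after Grimme, 1 atm), above the reactant at its lowest located minimum.

The standard state is my final switch. The harmonic treatment gives a 38.5 kcal/mol barrier at ωB97M-V/def2-TZVP//B3LYP-D3(BJ)/def2-SVP in the gas phase, in free energy (harmonic, 1 M), above the reactant at its lowest located minimum. I repeat the switch with the low modes treated the other way and have a 38.5 kcal/mol barrier at ωB97M-V/def2-TZVP//B3LYP-D3(BJ)/def2-SVP in the gas phase, in free energy (low modes after Grimme, 1 M), above the reactant at its lowest located minimum.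

Now the end of the path. The step shows a reaction energy of 16.4 kcal/mol at ωB97M-V/def2-TZVP//B3LYP-D3(BJ)/def2-SVP in the gas phase, in electronic energy, between the minima at the two ends of the path. The step also shows a reaction energy of 19.5 kcal/mol at B3LYP-D3(BJ)/def2-SVP in the gas phase, in electronic energy, between the minima at the two ends of the path.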